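Which bonds have to go in `CC(C)C[C:2]1=[C:4](Cl)[C:8](=[O:7])[C:3](=[O:10])[O:5]1>>CC(C)C[C:2]([C:4](Cl)=[C:8]=[O:7])=[O:5].[C-:3]#[O+:10]`? Two must break, O5-C3 and C3-C8, and both belong to C3, so that atom departs with O10 as carbon monoxide. The drawn products show no new bond between atoms that were unbonded. The rest is a change of bond type: O5-C2 rises to a double bond, C8-C4 rises to a double bond, and C4-C2 drops to a single bond. C3-O10 ends as the triple bond of the small molecule. The five-membered ring of C2, C4, C8, C3 and O5 is gone, and the chlorine stays on C4.

As drawn, from left to right, this step is a loss of carbon monoxide from a furan-2,3-dione to an alpha-oxoketene.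

What has to be known for a barrier to mean anything? Where the structures come from, to begin with. The saddle point and the minima on both sides were optimised at B3LYP-D3(BJ)/def2-SVP, and each other level here is a single point on those geometries. Three questions remain open. How high is the barrier at the geometry's own level? What do the other levels give for this same saddle point? How far does each stand from the first figure?

Barriers are counted from the reactant at its lowest located minimum; unless something else is named they are given in electronic energy, in the gas phase, at B3LYP-D3(BJ)/def2-SVP. For the departure of C3 and O10, the calculation finds a barrier of 31.3 kcal/mol in electronic energy above the reactant at its lowest located minimum at B3LYP-D3(BJ)/def2-SVP in the gas phase. One single point on the same structures yields a barrier of 31.4 kcal/mol in electronic energy above the reactant at its lowest located minimum at ωB97M-V/def2-TZVP//B3LYP-D3(BJ)/def2-SVP in the gas phase. The other single point yields a barrier of 34.1 kcal/mol in electronic energy above the reactant at its lowest located minimum at ωB97X-D/def2-TZVP//B3LYP-D3(BJ)/def2-SVP in the gas phase.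

And what separates the two sides once the alpha-oxoketene and carbon monoxide have parted? The optimised molecules come to a 26.2 kcal/mol reaction energy in electronic energy between the separate, relaxed molecules of the two sides at B3LYP-D3(BJ)/def2-SVP in the gas phase. The first single point supplies a 19.3 kcal/mol reaction energy in electronic energy between the separate, relaxed molecules of the two sides at ωB97M-V/def2-TZVP//B3LYP-D3(BJ)/def2-SVP in the gas phase. The second supplies a 21.8 kcal/mol reaction energy in electronic energy between the separate, relaxed molecules of the two sides at ωB97X-D/def2-TZVP//B3LYP-D3(BJ)/def2-SVP in the gas phase.

Back to the barrier, then, and to the last question: how large is each shift against the geometry's own level? In electronic energy in the gas phase, the change from B3LYP-D3(BJ)/def2-SVP to ωB97M-V/def2-TZVP//B3LYP-D3(BJ)/def2-SVP moves the barrier, counted from the reactant at its lowest located minimum, by 0.1 kcal/mol, which counts as about the same. For the remaining level, in electronic energy in the gas phase, the change from B3LYP-D3(BJ)/def2-SVP to ωB97X-D/def2-TZVP//B3LYP-D3(BJ)/def2-SVP raises the barrier, counted from the reactant at its lowest located minimum, by 2.8 kcal/mol.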